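In the ketene `O=[C:9]=[CH:3]Br`, the carbon C3 bears a bromine atom and one hydrogen and is doubly bonded to C9. The carbon C9 bears no hydrogen and no substituent; its second double bond runs to the terminal oxygen atom. In the aldehyde `COc1ccccc1[CH:6]=[O:4]`, the formyl carbon C6 bears one hydrogen, is doubly bonded to O4 and is attached directly to a benzene ring. The ring position next to that attachment, ortho to the formyl group, carries a methoxy group, and the other four ring positions carry hydrogen. The reaction as a whole reads `O=[C:9]=[CH:3]Br.COc1ccccc1[CH:6]=[O:4]>>COc1ccccc1[C@H:6]1[C@@H:3](Br)[C:9](=O)[O:4]1`. The step drawn here, read from left to right, is a [2+2] cycloaddition of a ketene with a carbonyl compound to a beta-lactone. Two bonds form, and each links an atom of the ketene to an atom of the aldehyde. C3-C6 forms between the bromine-bearing carbon and the formyl carbon. C9-O4 forms between the central carbon of the ketene and the aldehyde oxygen. Within the ketene, C3-C9 drops to a single bond. Within the aldehyde, C6-O4 drops to a single bond. The carbon-bromine bond, the terminal carbon-oxygen double bond at C9, the methoxy group and the benzene ring stay as drawn. The product `COc1ccccc1[C@@H:6]1[O:4][C:9](=O)[C@@H:3]1Br` contains a new four-membered ring of C3, C6, O4 and C9. In it, C3 bears the bromine atom and a hydrogen, C6 bears the methoxy-substituted benzene ring and a hydrogen, and C9 bears the carbonyl oxygen. C3 and C6 are stereocentres in the product as drawn, with the configurations that its structure specifies. Counted from the separated molecules; in this class two molecules meet at the saddle point; all at B3LYP-D3(BJ)/def2-SVP in the gas phase, the geometries and harmonic frequencies too. Added here is the change in zero-point energy, the energy that a molecule's vibrations keep even at absolute zero. This reaction's barrier: 11.8 kcal/mol in electronic energy, 13.1 kcal/mol with zero-point energy; the correction is +1.3 kcal/mol. 380 reactions counted for the class: a median correction of +1.6 kcal/mol, four in five between +1.2 kcal/mol and +1.9 kcal/mol. Adding 1.6 kcal/mol to the electronic barrier of each of these reactions gave the one with zero-point energy to within 0.4 kcal/mol in at least four cases in five: the margin to keep. 11.8 kcal/mol plus 1.6 kcal/mol makes 13.4 kcal/mol; computed: 13.1 kcal/mol; the gap, 0.3 kcal/mol, lies inside the margin.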